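The structures as drawn, `CCOC(=O)C[N:5](C)C.C#C[CH2:9][Br:7]>>C#C[CH2:9][N+:5](C)(C)CC(=O)OCC.[Br-:7]`, put the reacting atoms in plain view. N5 is a tertiary amine nitrogen that carries two methyl groups and a methylene bearing the ethyl ester group. C9 is a methylene with Br7 on one side and the alkyne on the other. On the right of the arrow, N5 has four carbon substituents and a formal positive charge, and Br7 stands alone as bromide. N5-C9 forms and C9-Br7 breaks.

The step drawn here, read from left to right, is a Menshutkin reaction (an amine with an alkyl halide).

From these structures one would expect the triple bond next to C9 to lower the barrier compared with a simple primary alkyl bromide. The forecaster reasoned that the bonds being made and broken could overlap with the adjacent pi system. The forecaster expected the continuum to stabilise the leaving bromide well. The forecaster thought that the ester would make N5 a somewhat weaker nucleophile than a plain trialkylamine. From these effects the forecaster inferred a value for the barrier above the separated molecules.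

For the energy of the whole step, the forecaster reasoned that a continuum of high dielectric would stabilise the ammonium cation and especially the small bromide anion. It expected the new carbon-nitrogen bond to be stronger than the carbon-bromine bond lost. The neighbouring ester should trim the exothermicity slightly, but the step should still be clearly downhill.

The first question is how high the saddle point stands. For all that follows, energies are given in electronic energy at ωB97M-V/def2-TZVP//B3LYP-D3(BJ)/ma-def2-SVP (with p functions on hydrogen) in a conductor-like polarizable continuum model of acetonitrile, unless something else is named, and a barrier is counted from the separated molecules; the geometries were optimised in that medium too. The calculation finds a barrier of 11.0 kcal/mol in electronic energy above the separated molecules at ωB97M-V/def2-TZVP//B3LYP-D3(BJ)/ma-def2-SVP (with p functions on hydrogen) in a conductor-like polarizable continuum model of acetonitrile. The blind forecast of 18.0 kcal/mol for the barrier in electronic energy above the separated molecules at ωB97M-V/def2-TZVP//B3LYP-D3(BJ)/ma-def2-SVP (with p functions on hydrogen) in a conductor-like polarizable continuum model of acetonitrile was 7.0 kcal/mol too high.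

The same saddle point can be described in other kinds of energy. With zero-point energy included, the figure is a barrier of 12.0 kcal/mol in electronic energy with zero-point energy above the separated molecules at ωB97M-V/def2-TZVP//B3LYP-D3(BJ)/ma-def2-SVP (with p functions on hydrogen) in a conductor-like polarizable continuum model of acetonitrile. Enthalpy is the next kind, with a barrier of 12.1 kcal/mol in enthalpy above the separated molecules at ωB97M-V/def2-TZVP//B3LYP-D3(BJ)/ma-def2-SVP (with p functions on hydrogen) in a conductor-like polarizable continuum model of acetonitrile. The harmonic free energy then comes to a barrier of 23.8 kcal/mol in free energy (harmonic, 1 atm) above the separated molecules at ωB97M-V/def2-TZVP//B3LYP-D3(BJ)/ma-def2-SVP (with p functions on hydrogen) in a conductor-like polarizable continuum model of acetonitrile. A change of standard state turns that figure into a barrier of 21.9 kcal/mol in free energy (harmonic, 1 M) above the separated molecules at ωB97M-V/def2-TZVP//B3LYP-D3(BJ)/ma-def2-SVP (with p functions on hydrogen) in a conductor-like polarizable continuum model of acetonitrile.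

The treatment of low modes after Grimme places each vibration's entropy between that of a harmonic oscillator and that of a free rotor, the softer the vibration the closer to the rotor, while zero-point energy and enthalpy stay harmonic. This treatment yields a barrier of 25.0 kcal/mol in free energy (low modes after Grimme, 1 atm) above the separated molecules at ωB97M-V/def2-TZVP//B3LYP-D3(BJ)/ma-def2-SVP (with p functions on hydrogen) in a conductor-like polarizable continuum model of acetonitrile. The corresponding change of standard state yields a barrier of 23.2 kcal/mol in free energy (low modes after Grimme, 1 M) above the separated molecules at ωB97M-V/def2-TZVP//B3LYP-D3(BJ)/ma-def2-SVP (with p functions on hydrogen) in a conductor-like polarizable continuum model of acetonitrile.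

There remains the question of where the count begins, and the complex that the two partners form offers a second starting point. From there the calculation has a barrier of 13.5 kcal/mol in electronic energy above the complex of the two partners at ωB97M-V/def2-TZVP//B3LYP-D3(BJ)/ma-def2-SVP (with p functions on hydrogen) in a conductor-like polarizable continuum model of acetonitrile. The same start yields a barrier of 13.3 kcal/mol in enthalpy above the complex of the two partners at ωB97M-V/def2-TZVP//B3LYP-D3(BJ)/ma-def2-SVP (with p functions on hydrogen) in a conductor-like polarizable continuum model of acetonitrile. For the harmonic free energy it yields a barrier of 16.1 kcal/mol in free energy (harmonic, 1 atm) above the complex of the two partners at ωB97M-V/def2-TZVP//B3LYP-D3(BJ)/ma-def2-SVP (with p functions on hydrogen) in a conductor-like polarizable continuum model of acetonitrile. The low-mode treatment gives a barrier of 15.1 kcal/mol in free energy (low modes after Grimme, 1 atm) above the complex of the two partners at ωB97M-V/def2-TZVP//B3LYP-D3(BJ)/ma-def2-SVP (with p functions on hydrogen) in a conductor-like polarizable continuum model of acetonitrile. Counted from the complex of the two partners the barrier in electronic energy at B3LYP-D3(BJ)/ma-def2-SVP (with p functions on hydrogen) in a conductor-like polarizable continuum model of acetonitrile is 3.7 kcal/mol higher than counted from the separated molecules. One caution: in a basis of this size each partner borrows the other's basis functions once the two are close, which lowers the complex and the transition state by a few kcal/mol against the separated molecules (basis-set superposition).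

The path leads on to the ion pair of the drawn products. The step has a reaction energy in electronic energy between the minima at the two ends of the path at ωB97M-V/def2-TZVP//B3LYP-D3(BJ)/ma-def2-SVP (with p functions on hydrogen) in a conductor-like polarizable continuum model of acetonitrile that comes to -23.4 kcal/mol. The geometry method gives a reaction energy in electronic energy between the minima at the two ends of the path at B3LYP-D3(BJ)/ma-def2-SVP (with p functions on hydrogen) in a conductor-like polarizable continuum model of acetonitrile that comes to -23.8 kcal/mol. The two sides also show a reaction energy in electronic energy between the separate, relaxed molecules of the two sides at ωB97M-V/def2-TZVP//B3LYP-D3(BJ)/ma-def2-SVP (with p functions on hydrogen) in a conductor-like polarizable continuum model of acetonitrile that comes to -19.8 kcal/mol. The blind forecast of -18.0 kcal/mol for the reaction energy in electronic energy between the separate, relaxed molecules of the two sides at ωB97M-V/def2-TZVP//B3LYP-D3(BJ)/ma-def2-SVP (with p functions on hydrogen) in a conductor-like polarizable continuum model of acetonitrile was 1.8 kcal/mol too high, which counts as a hit.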